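`C=C/[C:5](=[C:4](\N)[CH:9]=[O:1])[NH2:7]`

Bonds to make and break, that is where I start. O1-H7 forms. N7-H7 breaks. One hydrogen, H7, leaves the amino nitrogen N7 and ends on the aldehyde oxygen O1. I write the reactant as `C=C/[C:5](=[C:4](\N)[CH:9]=[O:1])[NH2:7]` and the product as `[H]/[N:7]=[C:5](C=C)\[C:4](N)=[CH:9]/[OH:1]`.

Now the skeleton between the two ends. I walk it atom by atom: N7 is bonded to C5, C5 to C4, C4 to C9, C9 to O1. The drawn structures show every one of these links changing. C5-N7 rises to a double bond. C4-C5 drops to a single bond. C4-C9 rises to a double bond. C9-O1 drops to a single bond. The vinyl group on C5 and the amino group on C4 are drawn the same on both sides. I leave them alone.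

I count the atoms that take part at the saddle point: H7, N7, C5, C4, C9, O1. The reacting atoms form a ring of six atoms there. Good, the step is clear.

The saddle point and the minima on both sides were optimised at B3LYP-D3(BJ)/def2-SVP. Every other level is a single point on those structures. For the energies I fix my convention: what follows is electronic energy at B3LYP-D3(BJ)/def2-SVP in the gas phase wherever nothing else is named, with each barrier counted from the minimum at the reactant end of the path.

How high is the barrier? How much does the number move when the level changes? What does the dispersion term do to it?

I take the dispersion term to begin with: at B3LYP-D3(BJ)/def2-SVP, in electronic energy, the D3(BJ) dispersion term moves the barrier, counted from the minimum at the reactant end of the path, by 0.1 kcal/mol, which counts as about the same.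

Then I leave this level for another one. The calculation says that going from B3LYP-D3(BJ)/def2-SVP to M06-2X/def2-TZVP//B3LYP-D3(BJ)/def2-SVP, in electronic energy in the gas phase, moves the barrier, counted from the minimum at the reactant end of the path, by 0.2 kcal/mol, which counts as about the same.

One level is left. Here the calculation says that going from B3LYP-D3(BJ)/def2-SVP to ωB97M-V/def2-TZVP//B3LYP-D3(BJ)/def2-SVP, in electronic energy in the gas phase, moves the barrier, counted from the minimum at the reactant end of the path, by 0.3 kcal/mol, which counts as about the same.

Those are the shifts. Now I want the barriers themselves, in the same order of levels. From the calculation, keeping the structures of the saddle point and of the minima on both sides as B3LYP-D3(BJ)/def2-SVP gave them, the barrier in electronic energy above the minimum at the reactant end of the path in the gas phase is 35.7 kcal/mol at B3LYP-D3(BJ)/def2-SVP, 35.8 kcal/mol at B3LYP/def2-SVP, 35.9 kcal/mol at M06-2X/def2-TZVP and 36.0 kcal/mol at ωB97M-V/def2-TZVP.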